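Begin with the drawing alone: `C[C:6]([CH3:3])=[CH:8][N-:10][N+:2]#[C:7]C1CCCC1>>C[C:6](=[CH2:3])/[CH:8]=[N:10]\[N:2]=[CH:7]\C1CCCC1`. C7 carries a cyclopentyl group and is bonded to N2 by a triple bond. N2 bears the formal plus charge, and N10, its neighbour, bears the formal minus charge. N10 is bonded to C8, a vinyl carbon with one hydrogen. C8 is doubly bonded to C6, and C6 carries two methyl groups. One of these is C3, which holds H3; the other stays a methyl group in the product. The chain between the two carbons that matter runs C3, C6, C8, N10, N2, C7: six atoms, with C3 and C7 at its two ends. H3-C7 forms and H3-C3 breaks. The step drawn here, read from left to right, is a [1,6] shift of hydrogen from a methyl group, cis to the dipole on the far carbon of the vinyl group, to the nitrile carbon of an N-vinyl nitrile imine, giving an azine. This shift is one of two rival steps of this nitrile imine, and this calculation does not show it to beat the other, ring closure to a 4H-pyrazole.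

Terms come next: unless something else is named, barriers are counted from the minimum at the reactant end of the path and given in electronic energy, in the gas phase, at B3LYP-D3(BJ)/def2-SVP. By bond order is meant the Wiberg bond order in the IAO basis, by charge the IAO charge.

Back to the drawing: C3-C6 rises to a double bond, C8-N10 rises to a double bond, N2-C7 drops to a double bond, and C6-C8 drops to a single bond. Neither N2 nor N10 bears a formal charge in the product. That much is drawing; each claim about the path needs a number of its own.

Put H3 to the test. Near the start of the stretch in which the bonds change, how long are H3-C7 and H3-C3? 7% into the stretch of the path in which the bonds change, the electronic energy at B3LYP-D3(BJ)/def2-SVP in the gas phase stands at 9.6 kcal/mol above the minimum at the reactant end of the path; H3-C7 is 1.96 Å long (bond order 0.06), H3-C3 is 1.11 Å long (0.89).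

And the barrier between C3 and C7, how high does it stand for H3? The calculation gives a 21.0 kcal/mol barrier at B3LYP-D3(BJ)/def2-SVP in the gas phase, in electronic energy, above the minimum at the reactant end of the path. Beside it, a second level gives a 22.1 kcal/mol barrier at ωB97M-V/def2-TZVP//B3LYP-D3(BJ)/def2-SVP in the gas phase, in electronic energy, above the minimum at the reactant end of the path.

Height is one thing, place another. Where does the transition state lie? The transition state comes at 51% of the stretch of the path in which the bonds change. And how far have H3-C7 and H3-C3, taken as a pair, moved in bond order there? The two forming and breaking bonds have made 48% of their change in bond order at the transition state, on average: by that measure (under 40% early, over 60% late) it is central; where it lies on the way, in per cent of the stretch, is another measure. The path has a single stage.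

Now C7 and H3 once more: how long are H3-C7 and H3-C3 near the close of the stretch? 93% into the stretch of the path in which the bonds change, the electronic energy at B3LYP-D3(BJ)/def2-SVP in the gas phase stands at 6.5 kcal/mol above the minimum at the reactant end of the path; H3-C7 is 1.10 Å long (bond order 0.86), H3-C3 is 1.98 Å long (0.05). At 93% of that stretch the path is not yet at its end: the energy there lies 29.3 kcal/mol above the minimum at the product end of the path. For the step as drawn, the calculation finds a reaction energy of -22.8 kcal/mol at B3LYP-D3(BJ)/def2-SVP in the gas phase, in electronic energy, between the minima at the two ends of the path.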